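The question is which bonds change in `Fc1cccc(/[CH:1]=[S+:9]/[O-:7])c1.CS[CH:2]=[CH2:3]>>CS[C@H:2]1[C@@H:1](c2cccc(F)c2)[S:9][O:7][CH2:3]1` and how high the barrier of this step is. The ring of atoms in which the bonds change runs C1, C2, C3, O7, S9 and back to C1: at the transition state these five reacting atoms form a ring, and the shape is endo.

Take the two partners as drawn. In `[O-:7]/[S+:9]=[CH:1]/c1cccc(F)c1`, C1 carries one hydrogen and the phenyl ring with its fluorine in the meta position. C1 is double-bonded to S9, which bears a formal positive charge, and S9 is singly bonded to O7, which bears a formal negative charge. That gives a chain of three atoms with C1 and O7 at its ends. In `[CH2:3]=[CH:2]SC`, C2 carries one hydrogen and the methylthio group, and it is double-bonded to C3, the methylene end.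

Now join the ends. C1-C2 forms, and O7-C3 forms. C1-S9 drops to a single bond, and C2-C3 drops to a single bond. Both formal charges are gone from the drawn product, `CS[C@@H:2]1[CH2:3][O:7][S:9][C@@H:1]1c1cccc(F)c1`. Its five-membered ring holds one sulfur and one oxygen side by side. C1, bearing the aryl group, is bonded to S9 and to C2; C2 bears the methylthio group; and C3 is now a methylene group between C2 and O7. The sulfur of the methylthio group stands outside this ring, and no bond to it changes.

How high is the barrier to this ring closure?

No structure was relaxed in a solvent: each number there rests on single points at the gas-phase geometries and is set against the gas phase; energies are electronic, at B3LYP-D3(BJ)/def2-SVP, the barrier counted from the complex of the two partners; 0.5 kcal/mol or less counts as about the same. For the step through this saddle point, the calculation gives a barrier of 15.8 kcal/mol in the gas phase. In acetonitrile the conductor-like model raises the barrier by 1.5 kcal/mol and SMD raises it by 0.7 kcal/mol. In toluene the conductor-like model raises the barrier by 0.8 kcal/mol and SMD leaves it unchanged to the tenth of a kcal/mol: the second counts as about the same as in the gas phase. In the conductor-like model the barrier comes out 0.7 kcal/mol higher in acetonitrile than in toluene. The charges are IAO charges. The labelled atoms are C1, S9 and O7 of the three-atom chain and C2 and C3 of the vinyl group; at them C1-C2 and O7-C3 form, while C1-S9 and C2-C3 drop to single bonds. Signs aside, the labelled atoms bear 0.58 e less charge at the transition state than at the reactant end of the path. Take 100 steps computed alike whose labelled atoms bear over 0.10 e less charge, signs aside, at the transition state: acetonitrile in the conductor-like model lowers the barrier in 31 of them, leaves it about the same in 35 and raises it in 34; this step is among the 34 with the higher barrier; in SMD acetonitrile raises this step's barrier. Oxidised sulfur needs a larger basis than def2-SVP. With the geometries unchanged, a better level, ωB97M-V/def2-TZVP, gives this step a gas-phase barrier of 24.7 kcal/mol.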